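In `[cH:3]1[cH:6][n:1][n:4][cH:7][n:2]1.COC[C:8](C(=O)OC)=[CH2:11]>>COC[C@:8]1(C(=O)OC)[C@@H:7]2[N:4]=[N:1][C@@H:6]([CH:3]=[N:2]2)[CH2:11]1`, what happens at C6-C11 and C7-C8, and which other bonds are made or broken?

As drawn, from left to right, this step is a Diels-Alder reaction of an azine with an alkene.

Two bonds are new on the product side: C6-C11 forms and C7-C8 forms. These two bonds join the two molecules. No bond is broken outright.

Take the partners one at a time. The azine, `[cH:3]1[cH:6][n:1][n:4][cH:7][n:2]1`, is a six-membered ring of three carbons and three nitrogens that runs C3, C6, N1, N4, C7, N2 and back to C3. C6 lies between C3 and N1, C7 lies between N4 and N2, and each of these two carbons carries one hydrogen. The alkene, `[CH2:11]=[C:8](COC)C(=O)OC`, has its double bond between C11 and C8. C11 is a methylene end with two hydrogens. C8 carries a methoxymethyl group and a methyl ester group.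

On the way to the product, C11-C8 drops to a single bond. Within the azine ring, C6-N1, N4-C7, C3-C6 and C7-N2 each drop to a single bond. N1-N4 rises to a double bond, and C3-N2 rises to a double bond.

The product, `COC[C@@:8]1(C(=O)OC)[CH2:11][C@@H:6]2[CH:3]=[N:2][C@H:7]1[N:4]=[N:1]2`, is one bicyclic molecule with C6 and C7 as its bridgeheads. Three bridges of two atoms each link them: N1 and N4, C3 and N2, and C11 and C8. C8 now holds C7 and C11 beside its two groups.

Reaction energies are differences between the separate, relaxed molecules of the two sides; the comparison is of electronic energies in the gas phase; one set of geometries, optimised at B3LYP-D3(BJ)/def2-SVP, serves both levels.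

At M06-2X/def2-TZVP this step's reaction energy is -15.4 kcal/mol; at ωB97M-V/def2-TZVP it is -19.2 kcal/mol, a shift of -3.8 kcal/mol.

For this class (586 counted steps), the median shift is -3.1 kcal/mol, with eight of ten between -3.7 kcal/mol and -2.6 kcal/mol; this step is among those counted and lies under that span.

With a further step of this class in hand, the estimate of the reaction energy at ωB97M-V/def2-TZVP is the value at M06-2X/def2-TZVP less 3.1 kcal/mol, allowing 0.6 kcal/mol, as far as that span reaches from the median; the margin is on the shift between the two levels alone, not on how accurate either level is.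

Applied to this step, the rule turns -15.4 kcal/mol into -18.5 kcal/mol (less 3.1 kcal/mol); the calculation at ωB97M-V/def2-TZVP has -19.2 kcal/mol; the difference, 0.7 kcal/mol, is outside the margin.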